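`[F:4][c:2]1[c:8](-[c:9]2[c:6]([CH:3]=O)n3ccsc3[n:1]2)[cH:7]ccc1[N+](=O)[O-]`
`c1c(ccc(c1)N[C:10]([c:16]1[cH:14]c(C)[n:15][n:20]1-[c:11]1[cH:19]c2c(c[c:18]1C[OH:13])cccc2)=[O:17])-c1ccccc1S(N)(=O)=O`

Two five-membered rings, fused along a shared nitrogen and carbon, hold a sulfur in one ring and a second nitrogen in the other, and a single bond, C9-C8, ties them to a benzene ring carrying a fluorine and a nitro group: this is compound P, `[F:4][c:2]1[c:8](-[c:9]2[c:6]([CH:3]=O)n3ccsc3[n:1]2)[cH:7]ccc1[N+](=O)[O-]`. A lone five-membered ring with two neighbouring nitrogens and a methyl group is tied by N20-C11 to a naphthalene, a pair of fused six-membered rings, in compound Q, `c1c(ccc(c1)N[C:10]([c:16]1[cH:14]c(C)[n:15][n:20]1-[c:11]1[cH:19]c2c(c[c:18]1C[OH:13])cccc2)=[O:17])-c1ccccc1S(N)(=O)=O`. An amide leaves that five-membered ring at C16, and its nitrogen carries a benzene ring, which in turn carries a second benzene ring with a sulfonamide. Both energies and geometries were taken from the neural network potential OrbMol v2. At the moving part the two drawings share a plan: a five-membered aromatic ring meets a six-membered aromatic ring through one single bond, and each ring offers two neighbours to that bond. They part in at least three places: the axis starts from a carbon in compound P and from a nitrogen in compound Q, the carbonyl group on the five-membered ring is an aldehyde in the first and an amide in the second, and the six-membered ring stands alone in the first and belongs to a fused pair in the second. The step, each time, is a rotation about the bond linking two aromatic rings, by way of the flat form. Take compound P first. Next to the axis of compound P, C6 bears an acyl carbon, N1 is bare, C2 bears a fluorine and C7 bears a hydrogen. Going through the plane brings C6 of compound P past C7 and N1 past C2. The angle between the two ring planes of compound P goes from about 55° in the first minimum to 0° at the transition state and to about 55° in the second minimum. Which contacts does that passage bring up? Where C6 of compound P passes C7, the nearest approach is H3···H7 at 1.79 Å. On the edge where N1 of compound P faces C2, the closest contact at the transition state is N1···F4 at 2.58 Å. C9-C8 of compound P moves from 1.47 Å through 1.48 Å at the transition state to 1.47 Å. Now the cost, with the drawing in mind. Barriers start from the first minimum, in gas-phase electronic energy. Going over the top takes a 5.8 kcal/mol barrier for compound P. A single starting conformer stands behind each barrier. The end minus the start of compound P comes to 0.0 kcal/mol, and the two count as level. The potential stands in for ωB97M-V in def2-TZVPD. Compound Q poses the same question, now with a nitrogen at the axis and a naphthalene on the far side. Around N20-C11 of compound Q, C16 bears an acyl carbon, N15 is bare, C18 bears a methylene carbon and C19 bears a hydrogen. At the transition state C16 of compound Q faces C19 and N15 faces C18. The angle between the two ring planes of compound Q reads 9° at the transition state, against about 50° in the first minimum and about 45° in the second minimum. Where C16 of compound Q passes C19, C10···H19 closes to 2.14 Å at the saddle point. On the edge where N15 of compound Q faces C18, the closest contact at the saddle point is N15···H13 at 2.04 Å. The angle C16-N20-C11 of compound Q goes from 127° in the first minimum to 130° at the transition state and to 127° in the second minimum. A turn about C16-C10 of compound Q comes with the motion. Here the climb costs a 10.9 kcal/mol barrier for compound Q. A single way over the top was computed for each molecule, and others may exist. The step of compound Q ends 8.5 kcal/mol above its start. Behind that stands a return barrier of compound Q of 2.4 kcal/mol. Set side by side, which of the two holds the higher barrier? Compound Q has the higher barrier, 5.1 kcal/mol above that of compound P. Away from the axis, compound P keeps its sulfur ring and nitro group, and compound Q keeps its amide arm with two further benzene rings and a sulfonamide. These are different molecules, so a gap in barrier need not come from the axis alone.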